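The forecaster could see the two drawn structures, the list of bonds that change, and the method that was to be used. It could see no energy, no distance and no bond order from the calculation.

The structures themselves are quickly read. The starting material `C/[N:4]=[CH:8]\[C:5](O)=[C:6](C)C` is an open chain: a methyl group on N4, a double bond from N4 to C8, a single bond from C8 to C5, and a double bond from C5 to C6. C5 carries the hydroxyl group and C6 carries two methyl groups. In the product `C[N:4]1[CH:8]=[C:5](O)[C:6]1(C)C` the two ends of that chain are joined, so a ring of four atoms is drawn. C6-N4 forms. C5-C6 drops to a single bond, C5-C8 rises to a double bond, and C8-N4 drops to a single bond. Nothing is split off and nothing is added.

The forecaster reasoned that this is a thermal ring closure of a four-atom conjugated chain, with the end groups twisting as N4 and C6 approach. It expected the small ring to lie above the open chain in energy, and it expected the climb to be a costly one for that reason. The hydroxyl group on C5 should, in the forecaster's view, push electrons into the chain and take something off the barrier. The two methyl groups on C6 were expected to help the closure by squeezing the angle at that carbon, but the forecaster thought that they would also get in the way of the methyl group on N4. From the energy of the ring the forecaster inferred that the transition state would look like the product. It expected the new bond to be already fairly short there, and it expected the electronic shift to be advanced.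

Now to the calculated path. The path runs in one stage, and the saddle point has a single imaginary frequency of 502i cm-1. The reacting atoms N4, C8, C5 and C6 make up a ring of four atoms there. For the energies, the level is ωB97M-V/def2-TZVP//B3LYP-D3(BJ)/def2-SVP in the gas phase and the energies are given in electronic energy, unless something else is named; a barrier is counted from the minimum at the reactant end of the path. Closing the ring costs a 15.1 kcal/mol reaction energy in electronic energy between the minima at the two ends of the path at ωB97M-V/def2-TZVP//B3LYP-D3(BJ)/def2-SVP in the gas phase. Getting over the top takes a barrier in electronic energy above the minimum at the reactant end of the path at ωB97M-V/def2-TZVP//B3LYP-D3(BJ)/def2-SVP in the gas phase that comes to 59.4 kcal/mol. On that height, the blind forecast of 38.0 kcal/mol for the barrier in electronic energy above the minimum at the reactant end of the path at ωB97M-V/def2-TZVP//B3LYP-D3(BJ)/def2-SVP in the gas phase came out 21.4 kcal/mol too low.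

Next comes the new bond itself. The optimised saddle point shows a C6-N4 distance of 2.21 Å at the transition state, and the finished ring has a C6-N4 distance of 1.52 Å at the product end of the path. The blind forecast of 2.10 Å for C6-N4 at the transition state came out 0.11 Å too short, which counts as a hit.

What remains is how far the electrons have moved at the top. A word on definitions: the charges are IAO charges and the bond orders are of Wiberg's kind, in the IAO basis, at B3LYP-D3(BJ)/def2-SVP. The calculation finds a bond order of 0.51 for C6-N4 at the transition state, and C6-N4 stands at 53% of its change in bond order. Around the rest of the chain there is a bond order of 1.21 for C5-C6, a bond order of 1.53 for C5-C8 and a bond order of 1.31 for C8-N4. The charges at the two ends can be followed as well: C6 with a charge of -0.05 e at the reactant end of the path and N4 with a charge of -0.25 e are the starting values. At the top the same atoms appear as C6 with a charge of 0.05 e at the transition state and N4 with a charge of -0.28 e. Regarding the place of the saddle point along the path, the blind forecast that the transition state would be late does not hold: the transition state is central.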